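Notes to self on this nitrile imine. Reactant and product as drawn: `C[C:10]([CH3:8])=[CH:1][N-:6][N+:4]#[C:7]c1ccccc1F>>C[C:10](=[CH2:8])/[CH:1]=[N:6]\[N:4]=[CH:7]\c1ccccc1F`. In the reactant, C10 carries two methyl groups, and one of them, C8, holds the hydrogen H8. C10 is double-bonded to C1, a carbon with one hydrogen, and C1 is joined to N6, which bears the formal negative charge. N6 is singly bonded to N4, which bears the formal positive charge and is triply bonded to C7. C7 is the other reacting atom: it has no hydrogen and carries an ortho-fluorophenyl group, with the fluorine on the ring carbon next to the point of attachment. As drawn, from left to right, this step is a [1,6] shift of hydrogen from a methyl group, cis to the dipole on the far carbon of the vinyl group, to the nitrile carbon of an N-vinyl nitrile imine, giving an azine. This shift is one of two rival steps of this nitrile imine, and this calculation does not show it to beat the other, ring closure to a 4H-pyrazole. Now the bonds: H8-C8 breaks and H8-C7 forms. C8-C10 rises to a double bond, and C8 is now a methylene end. C10-C1 drops to a single bond, and C1-N6 rises to a double bond. N4-C7 is triple in the reactant and double in the product. The product carries no formal charges, and C7 now bears the former H8 beside the aryl group. Electronic energies in the gas phase, barriers from the reactant at its lowest located minimum; both levels on geometries from B3LYP-D3(BJ)/def2-SVP. This step's barrier is 24.9 kcal/mol at B3LYP-D3(BJ)/def2-SVP and 25.5 kcal/mol at ωB97M-V/def2-TZVP: it moves by +0.6 kcal/mol. The median move among 99 steps of its class computed alike is +1.3 kcal/mol; eight of ten are found in the span from -0.2 kcal/mol to +2.3 kcal/mol: this step lies inside that span. The steps scatter around the class's median move, +1.3 kcal/mol, by more than its size, so mind the allowance first; for a next step of this class computed alike, add the class's median to its barrier at B3LYP-D3(BJ)/def2-SVP and allow 1.5 kcal/mol either way for the barrier at ωB97M-V/def2-TZVP: it held in eight of ten or more of these steps. If nothing is added, this step's barrier at B3LYP-D3(BJ)/def2-SVP is 0.6 kcal/mol off the one at ωB97M-V/def2-TZVP; adding the median gives 26.2 kcal/mol and leaves 0.7 kcal/mol: within the allowance; here the barrier at B3LYP-D3(BJ)/def2-SVP taken as it is lies nearer than the sum. The 99 steps counted include this step.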